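Where between the two reactants and the ring product does the transition state of this step lie, and how high does it stand?

The step as drawn is `C[C:5](C)=[S+:2][O-:8].C[Si](C)(C)C[C:9]#[CH:1]>>C[Si](C)(C)C[C:9]1=[CH:1][O:8][S:2][C:5]1(C)C`. The step drawn here, read from left to right, is a 1,3-dipolar cycloaddition of a sulfine (a thiocarbonyl oxide) to an alkyne. Partner A is `C[C:5](C)=[S+:2][O-:8]`, which bears S2, C5 and O8, and partner B is `[CH:1]#[C:9]C[Si](C)(C)C`, which bears C1 and C9.

Which bonds have to change? Reading the two sides, C5 meets C9 and O8 meets C1, so two bonds form and a ring closes through C5, S2, O8, C1 and C9. C5-S2, a double bond on the left, drops to a single bond on the right. C9-C1, a triple bond on the left, is a double bond on the right. The positive charge on S2 and the negative charge on O8 are gone from the drawn product.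

Which groups sit at the reacting atoms? C5 carries two methyl groups. C9 carries a methylene group linked to a trimethylsilyl group, and C1 carries a hydrogen.

How long are the new bonds at the transition state? The optimised structure has 2.33 Å for C5-C9 and 2.04 Å for O8-C1 at the transition state. In the finished ring, the calculation has C5-C9 measuring 1.53 Å at the product end of the path and O8-C1 measuring 1.36 Å.

How far has each new bond come in terms of bonding? By bond order is meant the Wiberg bond order in the IAO basis, by charge the IAO charge, at B3LYP-D3(BJ)/def2-SVP. C5-C9 stands at 31% of its change in bond order at the transition state, and O8-C1 stands at 32% of its change in bond order. At the transition state, O8-C1 and C5-C9 are about equally far along. This is an early transition state, and the path runs in one stage.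

What has become of the bonds already present in the reactants? The same structure carries C5-S2 with a bond order of 1.30 at the transition state, C9-C1 with a bond order of 2.42 and S2-O8 with a bond order of 1.12.

Does either partner hand electrons to the other on the way up? The calculation places a net charge of -0.02 e on partner A at the transition state and a net charge of 0.02 e on partner B at the transition state.

How high does the transition state stand? The level is ωB97M-V/def2-TZVP//B3LYP-D3(BJ)/def2-SVP in the gas phase and the energies are given in electronic energy, unless something else is named; a barrier is counted from the separated molecules. Here the calculation gives a barrier of 25.8 kcal/mol in electronic energy above the separated molecules at ωB97M-V/def2-TZVP//B3LYP-D3(BJ)/def2-SVP in the gas phase.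

What does it cost to bend each partner into shape? The electronic distortion energy of partner A at B3LYP-D3(BJ)/def2-SVP in the gas phase, 15.1 kcal/mol, is larger than that of partner B, 12.3 kcal/mol. The 15.1 kcal/mol of electronic energy to distort partner A, the 12.3 kcal/mol of electronic energy to distort partner B and the electronic interaction energy of -12.4 kcal/mol between them add up to the barrier of 15.0 kcal/mol in electronic energy above the separated molecules at B3LYP-D3(BJ)/def2-SVP in the gas phase.

Where does the step end? For the finished ring, the calculation arrives at a reaction energy in electronic energy between the separate, relaxed molecules of the two sides at ωB97M-V/def2-TZVP//B3LYP-D3(BJ)/def2-SVP in the gas phase that comes to -43.4 kcal/mol.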